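`C=C/[CH:7]=[N+:4](\C)[CH2-:5].C[C:6]#[C:8]C(F)(F)F>>C=C[C@@H:7]1[N:4](C)[CH2:5][C:8](C(F)(F)F)=[C:6]1C`

`C=C/[CH:7]=[N+:4](\C)[CH2-:5].CS[C:8]#[C:6]C>>C=C[C@H:7]1[N:4](C)[CH2:5][C:8](SC)=[C:6]1C`

The pair shown is made of two reactions of a single class: from left to right as drawn, a 1,3-dipolar cycloaddition of an azomethine ylide to an alkyne each time.

The trifluoromethyl member and the methylthio member have the same azomethine ylide on the left-hand side: N4 carries a methyl group and the positive formal charge, C7 carries a vinyl group and is doubly bonded to N4, and C5 is a methylene end with the negative formal charge. Beside the ylide stands an alkyne, with C6 and C8 as its triply bonded carbons and a methyl group on C6. The right-hand side of each reaction is one neutral molecule built on a five-membered ring of N4, C5, C8, C6 and C7. This ring holds two bonds that the left-hand side lacks, C7-C6 and C5-C8. C7-N4 drops to a single bond, and C6-C8 drops from a triple to a double bond; no bond breaks. The one changed group stands on C8: a trifluoromethyl group, attached through its carbon, in the trifluoromethyl member, and a methylthio group, attached through its sulfur, in the methylthio member. On the left-hand side this group sits on an alkyne carbon, an atom whose bonds change. On the right-hand side it sits on the ring carbon C8, next to C5 and C6.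

Two reaction energies within 1.0 kcal/mol of each other are too close to call; otherwise the more negative one is named as the lower; for both members the reaction energy is taken between the separate, relaxed molecules of the two sides, right-hand side less left-hand side; structures are not part of the comparison: reactants and products are those optimised at B3LYP-D3(BJ)/def2-SVP for both levels; what is compared throughout is the electronic reaction energy in the gas phase.

The trifluoromethyl member's reaction energy at B3LYP/def2-SVP amounts to -73.1 kcal/mol, the methylthio member's to -68.3 kcal/mol: a difference of 4.8 kcal/mol, and the trifluoromethyl member lies lower.

At B3LYP-D3(BJ)/def2-SVP the reaction energy of the trifluoromethyl member is -81.6 kcal/mol and that of the methylthio member -77.6 kcal/mol, so that the trifluoromethyl member lies 4.0 kcal/mol lower.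

The difference, the methylthio member's reaction energy less the trifluoromethyl member's, is what a formal exchange would cost or give: the methylthio member's reaction forwards together with the trifluoromethyl member's backwards.

The step from B3LYP/def2-SVP to B3LYP-D3(BJ)/def2-SVP changes the reaction energy of the trifluoromethyl member by -8.5 kcal/mol and that of the methylthio member by -9.3 kcal/mol: the difference goes from +4.8 kcal/mol to +4.0 kcal/mol, a change of 0.8 kcal/mol.

In this class, where 545 pairs of 374 reactions are counted, a reaction energy shifts by 7.2 kcal/mol in the median, a difference by 0.6 kcal/mol (sizes only); eight in ten differences change by 1.1 kcal/mol at most; of 483 pairs with a lower member at B3LYP/def2-SVP, that member is still the lower at B3LYP-D3(BJ)/def2-SVP in 462, the other one in none, and the call is too close in 21; this pair was itself counted.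

For one more pair from the class, take the difference as it stands at B3LYP/def2-SVP and use that value at B3LYP-D3(BJ)/def2-SVP: eight pairs out of ten stay within 1.1 kcal/mol; of the 483 ranked pairs the ranking survives in 462; single reaction energies are shifted at least twice as much, 7.2 kcal/mol against 0.6 kcal/mol in the median; the counts compare one setting with the other and give no verdict on either level.

In this pair the difference changes by 0.8 kcal/mol, within the rule's 1.1 kcal/mol; the ranking is the same both times: the trifluoromethyl member lies lower at B3LYP/def2-SVP and at B3LYP-D3(BJ)/def2-SVP.

How often such an estimate holds was counted on some computed cases of the class; for further cases it may hold less often.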